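`COC[C:5]1=[CH:6][C:8](=O)[C@H:1]1F`

Fluorine and one hydrogen sit on C1, and C1 is the one stereocentre in the drawing. On one side of C1 lies C8, the carbonyl carbon, which carries its oxygen and nothing else beyond its two ring bonds. On the other side lies C5, which carries a methoxymethyl group, attached through that group's methylene carbon. C6 has one hydrogen and lies between C5 and C8. C5 and C6 share the ring's one carbon-carbon double bond.

The reactant, `COCC1=CC(=O)[C@H]1F`, is therefore a four-membered all-carbon ring with a carbonyl group and a ring alkene, plus two substituents: fluorine and methoxymethyl.

The whole change is `COC[C:5]1=[CH:6][C:8](=O)[C@H:1]1F>>COC/[C:5]([CH:6]=[C:8]=O)=[CH:1]\F`. The ring opens at one place: C8-C1 breaks. No new sigma bond forms anywhere, and the other three changes are shifts in bond order along the remaining chain. C8-C6 rises to a double bond, C5-C1 rises to a double bond, and C6-C5 drops to a single bond.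

The product, `COC/[C:5]([CH:6]=[C:8]=O)=[CH:1]\F`, is an open chain. C8 keeps its oxygen and now has two double bonds, one to that oxygen and one to C6. C6 still has its hydrogen and links this end to C5. C5 keeps the methoxymethyl group and is now doubly bonded to C1, which is the end of the chain and still bears its fluorine and hydrogen. The stereocentre of the ring is gone, and a stereogenic double bond has taken its place. In the drawn product, the fluorine on C1 and the methoxymethyl group on C5 stand on one side of that double bond.

For this reaction's class there is a card, counted over 30 reactions that we computed ourselves; as drawn, each is an electrocyclic ring opening of a cyclobutenone to a vinylketene, and each has a path that joins its two ends; all of them are computed here along the path that forms the new stereogenic double bond in the (Z) form, and start from a 4-fluorocyclobutenone with a group at position 3. The level is ωB97M-V/def2-TZVP//B3LYP-D3(BJ)/def2-SVP in the gas phase, the energies are electronic, and a barrier counts from the minimum at the reactant end of the path. The card's barriers have a median of 26.0 kcal/mol; eight of ten lie between 24.6 kcal/mol and 38.5 kcal/mol. The card's test on itself: each member is left out in turn and given the median of the others; the mean absolute error is 3.0 kcal/mol, and 77% of the estimates lie within two kcal/mol. Left out in its turn, this reaction is given 26.0 kcal/mol. Its calculated barrier is 25.5 kcal/mol. This barrier lies inside the span in which eight of ten of the card's barriers lie. The estimate is 0.5 kcal/mol too high; this miss is smaller than the card's mean error, 3.0 kcal/mol. At the saddle point, C8-C1 measures 2.07 Å to 2.12 Å in eight of ten of the card's reactions, 2.10 Å by the card's estimate and 2.09 Å in the calculation. By how far its bonds have changed, this is a central transition state.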